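The reaction as drawn, for later me: `FC(F)[C:4]#[N+:9][S-:7].CO[C:2]1=[CH:8]CCCC1=O>>CO[C@@:2]12C(=O)CCC[C@@H:8]1[S:7][N:9]=[C:4]2C(F)F`. The step drawn here, read from left to right, is a 1,3-dipolar cycloaddition of a nitrile sulfide to an alkene.

Start with what sits on each reacting atom. The first molecule, `FC(F)[C:4]#[N+:9][S-:7]`, is a three-atom chain of C4, N9 and S7 with a difluoromethyl group on C4. C4 is triple-bonded to N9, N9 carries a formal plus charge, and S7 carries a formal minus charge and has no other substituent. The second molecule, `CO[C:2]1=[CH:8]CCCC1=O`, is a six-membered ring ketone with one ring double bond, C2-C8. C2 carries a methoxy group and is bonded directly to the ketone carbon, so it has no hydrogen. C8 carries one hydrogen and is bonded to the first of the three ring methylene groups that lead round to the ketone carbon.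

The pairing as drawn is carbon to carbon at one end and sulfur to carbon at the other. Two bonds form: C4-C2 and S7-C8. Nothing is marked as breaking. C2-C8 drops to a single bond. C4-N9, triple as drawn in the first molecule, is a double bond in the product. The formal charges on N9 and S7 are gone, and the ketone and the methoxy group stay as drawn.

The product, `CO[C@@:2]12C(=O)CCC[C@@H:8]1[S:7][N:9]=[C:4]2C(F)F`, has a new five-membered ring fused to the six-membered one. That ring runs C2, C4, N9, S7, C8 and back to C2. C2 now bears C4 beside its methoxy group, and C8 bears S7 beside its hydrogen. Both are drawn as stereocentres.

Counted from the separated molecules; in this class two molecules meet at the saddle point; all at B3LYP-D3(BJ)/def2-SVP in the gas phase, the geometries and harmonic frequencies too. Vibrations keep half a quantum each even at absolute zero: the zero-point energy; its change on the way to the saddle point goes into the barrier. The barrier goes from 2.2 kcal/mol in electronic energy to 2.9 kcal/mol with zero-point energy: by +0.7 kcal/mol. Four in five of 491 counted reactions of the class show a correction from +0.7 kcal/mol to +1.3 kcal/mol, median +1.0 kcal/mol. A margin of 0.3 kcal/mol around the electronic barrier plus 1.0 kcal/mol took in at least four in five of these reactions: keep it for a further reaction. This reaction's own sum, 3.2 kcal/mol, misses the computed 2.9 kcal/mol by 0.3 kcal/mol: inside the margin.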